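`COC(=O)CC/[C:5]([CH2:8]CC(=O)OC)=[O+:2]/[O-:3]`

H8-O3 forms and H8-C8 breaks, as you can read off the drawing: `COC(=O)CC/[C:5]([CH2:8]CC(=O)OC)=[O+:2]/[O-:3]>>COC(=O)CC/[C:5](=[CH:8]\CC(=O)OC)[O:2][OH:3]`.

The step drawn here, read from left to right, is a 1,4-shift of a hydrogen from the syn alkyl group of a carbonyl oxide to its end oxygen.

What is the molecule on the left? It is a carbonyl oxide, and its reacting unit is the chain C5, O2, O3. C5 is doubly bonded to O2, O2 carries the formal plus charge, and O3, at the end of the chain, carries the formal minus charge. What sits on C5? There are two carbon arms. One begins at C8, a methylene carbon that holds H8, a second hydrogen and a further methylene group capped by a methyl ester. The other arm is two methylene groups long and ends in a methyl ester as well.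

And the molecule on the right? It is a vinyl hydroperoxide with no formal charges. H8 has passed from C8 to O3, where it forms the end of the peroxide chain. C5-O2 drops to a single bond, and C8-C5 rises to a double bond. Count the hydrogens on C8: two on the left, one on the right. O2 is now bonded to C5 and O3, and C5 carries the oxygen chain, C8 and the other ester arm.

One level serves throughout, B3LYP-D3(BJ)/def2-SVP, and the energies are electronic; the geometries are those optimised in the gas phase, and a solvent model enters by single-point energies on them; every barrier is taken from the reactant at its lowest located minimum.

From the gas phase to a conductor-like polarizable continuum model of toluene this step's barrier goes from 16.3 kcal/mol to 17.3 kcal/mol, and the shift is +1.0 kcal/mol.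

Taking the 62 counted steps of the class together, the shifts centre on a median of +1.0 kcal/mol, with eight of ten inside +0.5 kcal/mol to +1.6 kcal/mol; this step is one of the counted; it lies within that span.

Where a further step of this class comes in, add 1.0 kcal/mol to the value in the gas phase, and the result estimates that step's barrier in the conductor-like model of toluene; the margin on that is 0.6 kcal/mol (so far does the span reach from its median); that margin is on the change of medium alone; the margin of this class is larger than half of its median shift (0.6 kcal/mol against 1.0 kcal/mol): in eight of ten counted steps the barrier shifts the same way, by +0.5 kcal/mol at one end and +1.6 kcal/mol at the other.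

Put to this step, the rule gives 16.3 kcal/mol plus 1.0 kcal/mol, or 17.3 kcal/mol: to the tenth the barrier computed in the conductor-like model of toluene; the barrier in the gas phase, left as it is, lies 1.0 kcal/mol from the value computed in the conductor-like model of toluene.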